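Question: how far along its path does the saddle point of this step lie, and does the step go with its class in that respect?

The answer begins at the reactant end of the path, before any bond has started to change, with the open chain on the left of `CCC(=O)/[CH:4]=[CH:10]/[CH:6]=[CH:9]\[CH:8]=[C:2]=[O:7]>>CCC(=O)[C@@H:4]1[CH:10]=[CH:6][CH:9]=[CH:8][C:2]1=[O:7]`. The step drawn here, read from left to right, is a six-electron ring closure of a dienylketene to a cyclohexa-2,4-dienone.

The reactant `CCC(=O)/[CH:4]=[CH:10]/[CH:6]=[CH:9]\[CH:8]=[C:2]=[O:7]` has a reacting stretch that runs C4, C10, C6, C9, C8, C2, O7. Double bonds join C4 to C10, C6 to C9, C8 to C2 and C2 to O7, so C2 is the central carbon of the ketene unit: it carries two double bonds and no hydrogen. Single bonds join C10 to C6 and C9 to C8. The double bond between C4 and C10 is drawn with the propanoyl group and C6 on opposite sides. The double bond between C6 and C9 is drawn with C10 and C8 on the same side.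

C4, one end of the stretch, bears one hydrogen and the propanoyl group, whose carbonyl carbon is bonded directly to C4 and whose ethyl end stands outside the stretch. C2, the other end, bears O7 and C8. C8, next to C2, bears one hydrogen, and so do C10, C6 and C9. The propanoyl group is thus the one substituent on the reacting carbons.

The two ends meet. One bond forms, C2-C4, and none breaks. C10-C4 drops to a single bond, C6-C10 rises to a double bond, C9-C6 drops to a single bond, C8-C9 rises to a double bond, and C2-C8 drops to a single bond. Between C2 and O7 both drawings show a double bond.

The product `CCC(=O)[C@@H:4]1[CH:10]=[CH:6][CH:9]=[CH:8][C:2]1=[O:7]` is a six-membered ring of C4, C10, C6, C9, C8 and C2, with a ketone at C2. C4 now carries hydrogen, the propanoyl group, C2 and C10, and it stands between two carbonyl carbons. It is a stereocentre, drawn in one configuration. In the transition state of this step, the propanoyl carbonyl group is s-cis to the reacting double bond between C4 and C10.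

Counted from the minimum at the reactant end of the path, the energies are electronic, at B3LYP-D3(BJ)/def2-SVP in the gas phase; how far a bond has come is measured by the share made of its change in Wiberg bond order from end to end of the path. 5.8 kcal/mol is the barrier, -23.5 kcal/mol the reaction energy. The saddle point has C2-C4 at 2.26 Å (bond order 0.26). 26%: so far the forming bond has come at the saddle point; over 94 steps of the class, computed alike, the median is 28%, and the middle eight tenths run from 25% to 29%: this step lies at the lower edge of that span. Halved at the median of their reaction energies, -28.2 kcal/mol, these steps show a median of 27% at the saddle points of the more downhill half and of 28% in the other half: in this class the two halves do not part clearly; this step is of the less downhill half. Beside two other classes computed alike, from the most downhill on, each with its median reaction energy and the median of how far the bonds have come at its saddle points: 78 steps of the kind a Diels-Alder reaction with an alkyne as the dienophile: -54.9 kcal/mol, 29%; this step's own class, 94 steps: -28.2 kcal/mol, 28%; 210 steps of the kind an electrocyclic ring opening of a cyclobutene: -9.5 kcal/mol, 45%.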